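`C[C:6](C)=[NH:1].N[CH:8](N)O`

C8-C6 and H8-N1 to make, C8-H8 to break: that is the job in `C[C:6](C)=[NH:1].N[CH:8](N)O>>C[C:6](C)([NH2:1])[C:8](N)(N)O`. A class here gathers steps in which the same bonds change; in this step a carbon-carbon bond forms, a hydrogen-nitrogen bond forms, a carbon-hydrogen bond breaks and a carbon-nitrogen double bond becomes a single bond; its fellow members are steps that start from two molecules, from a public data set, recomputed here. The class takes in which changing bonds share an atom and leaves out all else in a structure; in size the members go up to 10 non-hydrogen atoms.

The imine `C[C:6](C)=[NH:1]` is the one derived from acetone: C6 carries two methyl groups and a double bond to N1, and N1 carries one hydrogen of its own. Its partner `N[CH:8](N)O` is a one-carbon molecule: C8 carries two amino groups, a hydroxyl group and H8, and nothing else. Both molecules are drawn neutral, C6 with three neighbours and C8 with four.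

The hydrogen to be transferred is the one on carbon, H8. C8-H8 breaks, and in the same step H8 ends up on the imine nitrogen through the new H8-N1 bond. The new C8-C6 bond joins the two carbons named above, and C6-N1 drops to a single bond. At the saddle point the reacting atoms C6, N1, H8 and C8 form a ring of four atoms.

What is new in the product `C[C:6](C)([NH2:1])[C:8](N)(N)O` is the carbon-carbon bond between C6 and C8 and the second hydrogen on nitrogen: C6 now bears an amino group, N1, in place of its double bond, and C8 bears C6 in place of H8.

The two barriers are taken from the separated molecules; one level serves throughout, B3LYP-D3(BJ)/def2-SVP, for geometries and harmonic frequencies too; free energies are for ideal gases at 1 atm each, 298.15 K; in this class two molecules meet at the saddle point. A Gibbs free energy of activation adds to the electronic barrier the changes in zero-point energy, thermal enthalpy and, times minus the temperature, entropy. A correction of +9.7 kcal/mol leads from this step's barrier of 75.3 kcal/mol in electronic energy to 85.0 kcal/mol in free energy. By itself the entropy term is +12.6 kcal/mol: two molecules that moved freely are one unit at the saddle point, and that motion is now vibration. Among 75 steps of this class the correction runs from +7.4 kcal/mol to +11.2 kcal/mol in four cases of five, with +9.0 kcal/mol as its median; the step told here lies inside that range. A margin of 2.2 kcal/mol around the electronic barrier plus 9.0 kcal/mol took in at least four in five of these steps: keep it for a further step. Tried on this step: 75.3 kcal/mol and 9.0 kcal/mol add up to 84.3 kcal/mol; the calculation gives 85.0 kcal/mol: 0.7 kcal/mol off, inside the margin.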